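`CO/[CH:2]=[CH:3]/[CH2:4][SiH:7](C)C`

Si7-C2 has to be made and Si7-C4 has to be broken in `CO/[CH:2]=[CH:3]/[CH2:4][SiH:7](C)C>>CO[C@@H:2]([CH:3]=[CH2:4])[SiH:7](C)C`. As drawn, from left to right, this step is a 1,3-silyl shift of an allylsilane.

What do the atoms of the chain carry in the reactant? The chain runs C2, C3, C4. C4 is a methylene carbon with two hydrogens, and it holds Si7. C3 bears one hydrogen and stands in the middle. C2 bears one hydrogen and the methoxy group. The double bond lies between C2 and C3, and the methoxy group and C4 stand trans across it as drawn.

What does silicon carry besides C4? Si7 bears one hydrogen and two methyl groups. All three stay on Si7 from left to right, and the methoxy group stays on C2.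

Is there a ring to follow? Neither structure has one: reactant and product are open-chain isomers, built of the same atoms.

What happens to the bonds of the chain itself? C3-C2 drops to a single bond, and C4-C3 rises to a double bond, in the same step as the exchange at Si7.

What is new in the product? C2 now bears one hydrogen, the methoxy group, Si7 and C3. These four groups differ, and the structure is drawn with a defined configuration at C2, while the reactant has no such centre. C3 and C4 form a vinyl group, with C4 as its methylene end, free of silicon.

The geometries come from B3LYP-D3(BJ)/def2-SVP; the barriers, electronic energies in the gas phase, count from the reactant at its lowest located minimum. From B3LYP/def2-SVP to B3LYP-D3(BJ)/def2-SVP this step's barrier goes from 59.4 kcal/mol to 57.5 kcal/mol: by -1.9 kcal/mol. Eight of ten of the 138 steps of its class computed alike show a move between -2.6 kcal/mol and -0.4 kcal/mol, with a median of -1.6 kcal/mol: this step lies inside that span. A next step of this class computed alike: its barrier at B3LYP/def2-SVP plus the class's median, give or take 1.2 kcal/mol, is what to expect at B3LYP-D3(BJ)/def2-SVP: it held in eight of ten or more of these steps. For this step the sum is 57.8 kcal/mol and the barrier at B3LYP-D3(BJ)/def2-SVP 57.5 kcal/mol: 0.3 kcal/mol apart, within the allowance; without the median added the miss is 1.9 kcal/mol; this step is one of the 138 steps counted.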